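As drawn, a fluorophenyl ring sits on one end of the azide chain, and a methyl group sits on one carbon of the double bond in a three-membered ring: `Fc1cccc([N:6]=[N+:9]=[N-:5])c1.C[C:2]1=[CH:7]C1>>C[C@:2]12C[C@H:7]1[N:5]=[N:9][N:6]2c1cccc(F)c1`.

As drawn, from left to right, this step is a 1,3-dipolar cycloaddition of an azide to an alkene.

What are the two molecules? The azide `[N-:5]=[N+:9]=[N:6]c1cccc(F)c1` is an aryl azide. Its chain runs N6, N9, N5, and N6 is bonded to a carbon of the benzene ring. N9 carries the formal positive charge and N5 the formal negative charge. Fluorine stands meta to the ring carbon that bears N6. The alkene `C[C:2]1=[CH:7]C1` is methylcyclopropene: C2 and C7 are joined by the double bond, and one methylene carbon closes the three-membered ring.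

What sits at each reacting atom? N6 bears the fluorophenyl ring. N9 stands between its two nitrogen neighbours and bears nothing else. N5 is the end of the chain, bonded to N9 alone. C2 bears the methyl group and the methylene carbon, and it has no hydrogen. C7 bears one hydrogen and the same methylene carbon.

Which bonds change? Two bonds form: N6-C2 and N5-C7. N6-N9 drops to a single bond, and C2-C7 drops to a single bond. N5-N9 is drawn double on both sides of the arrow. At the saddle point the reacting atoms form a ring of five atoms: N6, N9, N5, C7 and C2.

What is new in the product? The structure `C[C@:2]12C[C@H:7]1[N:5]=[N:9][N:6]2c1cccc(F)c1` holds a new five-membered ring, which shares C2-C7 with the three-membered ring. C2 now bears N6 beside its methyl group, C7 bears N5 beside its hydrogen, and the formal charges are gone.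

The geometries come from B3LYP-D3(BJ)/def2-SVP; the barriers, electronic energies in the gas phase, count from the separated molecules. 17.7 kcal/mol at M06-2X/def2-TZVP, 15.0 kcal/mol at ωB97M-V/def2-TZVP: this step's barrier moves by -2.7 kcal/mol between the two. For that change the class's median is -2.4 kcal/mol over 443 steps computed alike; eight of ten lie between -2.7 kcal/mol and -1.9 kcal/mol; this step lies at the lower edge of that span. In eight of ten or more of these steps the class's median, added to the barrier at M06-2X/def2-TZVP, gave the barrier at ωB97M-V/def2-TZVP to within 0.5 kcal/mol: on a next step of the class computed alike allow for that much. For this step the sum is 15.3 kcal/mol and the barrier at ωB97M-V/def2-TZVP 15.0 kcal/mol: 0.3 kcal/mol apart, within the allowance.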